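`c1ccc([N+:7](=[CH2:9])[O-:2])cc1.N#C[C:4](C#N)=[CH2:5]`

Question: in the addition of a nitrone to an alkene bearing two cyano groups, how high is the barrier as the group on N7 changes, and which other quantity changes along with it?

Answer. In the alkene `[CH2:5]=[C:4](C#N)C#N`, C4 carries both cyano groups and C5 is a bare methylene end. In each nitrone the methylene carbon C9 and the oxygen O2 are both bonded to N7, and the group that varies is bonded to N7 itself. That group is therefore one bond away from the atom between the two reacting ends of the nitrone. For the phenyl member the step is `c1ccc([N+:7](=[CH2:9])[O-:2])cc1.N#C[C:4](C#N)=[CH2:5]>>N#C[C:4]1(C#N)[O:2][N:7](c2ccccc2)[CH2:9][CH2:5]1`. In all six members C9-C5 and O2-C4 form, while C9-N7 and C5-C4 each drop to a single bond. The reacting atoms form a ring of five atoms at the transition state. The product in the phenyl case is `N#C[C:4]1(C#N)[CH2:5][CH2:9][N:7](c2ccccc2)[O:2]1`, and the other members carry their own group in the same position on N7.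

The members fall into two sets by the carbon bonded to N7. In `[CH2:9]=[N+:7]([O-:2])CC`, `C=CC[N+:7](=[CH2:9])[O-:2]` and `[CH2:9]=[N+:7]([O-:2])CC(=O)OC` that carbon is a methylene. It bears a methyl group in the ethyl member, a carbon-carbon double bond in the allyl member and the ester group in the (methoxycarbonyl)methyl member. In `[CH2:9]=[N+:7]([O-:2])C(C)(C)C` the carbon on N7 carries three methyl groups, in `C=[N+]([O-])C1CC1` it belongs to a ring of three atoms, and in `C=[N+]([O-])c1ccccc1` it belongs to a benzene ring.

From the structures alone, the forecaster reasoned that the nitrone would act as the nucleophile through C9 toward the strongly electrophilic alkene. The forecaster expected that the ranking would follow how well each group feeds electron density into nitrogen, offset by the size of the group and by any stabilization of the reactant that must be given up. Cyclopropyl should give the lowest barrier, since its bent ring bonds should conjugate with a nitrogen turning positive. Tert-butyl should come second, as a strong donor that would pay a small price for its size beside the approaching oxygen. Ethyl would sit in the middle as a plain donor. Allyl should fall just behind ethyl, since its double bond should withdraw a little by induction. The ester one carbon from nitrogen should lower the nucleophilicity and push the (methoxycarbonyl)methyl member near the top. The forecaster expected that phenyl would stand highest, since its conjugation with the nitrone should be lost on the way to the transition state.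

As to the energies, what follows is electronic energy at ωB97M-V/def2-TZVP on geometries from B3LYP-D3(BJ)/def2-SVP in the gas phase wherever nothing else is named, with each barrier counted from the separated molecules. The blind forecast that the barriers would rise in the order the cyclopropyl member, the tert-butyl member, the ethyl member, the allyl member, the (methoxycarbonyl)methyl member and the phenyl member does not hold: in rising order of the barrier in electronic energy above the separated molecules at ωB97M-V/def2-TZVP//B3LYP-D3(BJ)/def2-SVP in the gas phase: the phenyl member, 1.5 kcal/mol, and the (methoxycarbonyl)methyl member, 1.9 kcal/mol, about the same; the tert-butyl member, 3.6 kcal/mol, and the cyclopropyl member, 3.8 kcal/mol, and the allyl member, 4.0 kcal/mol, and the ethyl member, 4.2 kcal/mol, about the same. The series has a range of 2.7 kcal/mol between the lowest and the highest value of the barrier in electronic energy above the separated molecules at ωB97M-V/def2-TZVP//B3LYP-D3(BJ)/def2-SVP in the gas phase in the series. Beside that stands a range of 3.7 kcal/mol between the lowest and the highest value of the barrier in electronic energy above the separated molecules at B3LYP-D3(BJ)/def2-SVP in the gas phase in the series.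

How far have the bonds come at the saddle point? Here the bond orders are of Wiberg's kind, in the IAO basis and the charges are IAO charges, at B3LYP-D3(BJ)/def2-SVP. The transition state is early in all six members. On average the two forming bonds stand at 28% of their change in bond order at the transition state of the phenyl member, and on average the two forming bonds stand at 33% of their change in bond order at the transition state of the allyl member. For the member with the ester group, on average the two forming bonds stand at 33% of their change in bond order at the transition state of the (methoxycarbonyl)methyl member.

Which lengths do the forming bonds have? In rising order of the length of C9-C5 at the transition state: the cyclopropyl member, 2.02 Å, and the (methoxycarbonyl)methyl member, 2.03 Å, and the allyl member, 2.03 Å, and the tert-butyl member, 2.03 Å, and the ethyl member, 2.04 Å, about the same; the phenyl member, 2.08 Å. The optimised structures also have an O2-C4 distance of 2.47 Å at the transition state of the phenyl member, an O2-C4 distance of 2.41 Å at the transition state of the (methoxycarbonyl)methyl member and an O2-C4 distance of 2.53 Å at the transition state of the cyclopropyl member.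

Which of the two forming bonds has come further? C9-C5 is further along than O2-C4 at the transition state of the phenyl member, and at the transition state of the (methoxycarbonyl)methyl member, O2-C4 is less advanced than C9-C5. How evenly the two bonds change is a separate question. The calculation assigns a synchronicity of 0.53 at the transition state of the phenyl member, a synchronicity of 0.51 at the transition state of the tert-butyl member and a synchronicity of 0.57 at the transition state of the (methoxycarbonyl)methyl member. The remaining three members have a synchronicity of 0.58 at the transition state of the allyl member, a synchronicity of 0.48 at the transition state of the cyclopropyl member and a synchronicity of 0.55 at the transition state of the ethyl member.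

Now the reaction energies. In rising order of the reaction energy in electronic energy between the separate, relaxed molecules of the two sides at ωB97M-V/def2-TZVP//B3LYP-D3(BJ)/def2-SVP in the gas phase: the phenyl member, -32.5 kcal/mol, and the (methoxycarbonyl)methyl member, -31.8 kcal/mol, about the same; the allyl member, -30.3 kcal/mol, and the cyclopropyl member, -30.0 kcal/mol, and the ethyl member, -29.4 kcal/mol, and the tert-butyl member, -29.4 kcal/mol, about the same. Does the reaction energy go along with the barrier here?

Among the six members, in every pair that differs in both, the lower barrier in electronic energy above the separated molecules at ωB97M-V/def2-TZVP//B3LYP-D3(BJ)/def2-SVP in the gas phase goes with the lower reaction energy between the separate, relaxed molecules of the two sides.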